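The forecast began from the drawn structures and the list of changing bonds, with no computed number in view. The step as drawn is `C[C@H:2]1[CH2:3][C:4](Oc2ccccc2)=[N:7]1>>C/[CH:2]=[N:7]/[C:4](Oc1ccccc1)=[CH2:3]`. As drawn, from left to right, this step is a four-electron ring opening of a 1-azetine. The reactant `C[C@H:2]1[CH2:3][C:4](Oc2ccccc2)=[N:7]1` contains a four-membered ring. C4 carries the phenoxy group and a double bond to N7, C2 carries the methyl group, and C3 is a methylene linking C2 to C4. In the open chain, C3-C2 breaks and C3-C4 rises to a double bond. N7-C2 rises to a double bond as well, and C4-N7 drops to a single bond. The phenoxy group stays on C4, and C3 becomes a methylene end.

From these structures the forecaster reasoned that the phenoxy group on C4 would stabilise partial positive character as C3-C2 lengthened. It expected the same group to ease the part played by the carbon-nitrogen pi bond. It reasoned that the ring nitrogen would soften the barrier slightly, on the mistaken premise that its lone pair would take part in the developing conjugation; that lone pair lies in the ring plane, largely outside the pi system. The forecaster expected conjugation between the two new double bonds through N7 to help drive the opening. The forecaster judged that the methyl group on C2 would have a small effect on the height. The forecaster inferred a single figure for the barrier from these effects. The forecaster expected C3-C2 to be stretched at the saddle point and only partly broken. It reasoned that the step would release energy overall while the bond would be only partly cleaved, and it concluded that the transition state would be central.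

The height of the climb is the first question for the calculation. Barriers are counted from the reactant at its lowest located minimum; unless something else is named they are given in electronic energy, in the gas phase, at B3LYP-D3(BJ)/def2-SVP. The calculation gives a 33.8 kcal/mol barrier in electronic energy above the reactant at its lowest located minimum at B3LYP-D3(BJ)/def2-SVP in the gas phase. The blind forecast of 30.0 kcal/mol for the barrier in electronic energy above the reactant at its lowest located minimum at B3LYP-D3(BJ)/def2-SVP in the gas phase was 3.8 kcal/mol too low. The overall step comes with a -2.0 kcal/mol reaction energy in electronic energy between the separate, relaxed molecules of the two sides at B3LYP-D3(BJ)/def2-SVP in the gas phase. The path has a single stage. Along that path the optimised structures have C3-C2 measuring 1.57 Å at the reactant end of the path and C3-C2 measuring 2.17 Å at the transition state. As to the length, the forecast of 2.15 Å for C3-C2 was 0.02 Å too short, which counts as a hit. The charges are IAO charges and the bond orders are of Wiberg's kind, in the IAO basis. The methylene carbon has a charge of -0.30 e on C3 at the reactant end of the path, next to a charge of -0.39 e on C3 at the transition state. The methyl-bearing carbon has a charge of 0.04 e on C2 at the reactant end of the path, next to a charge of 0.08 e on C2 at the transition state. The ring bond that opens carries a bond order of 0.54 for C3-C2, and C3-C2 stands at 47% of its change in bond order. The remaining bonds of the ring carry a bond order of 1.30 for C3-C4, a bond order of 1.32 for N7-C2 and a bond order of 1.47 for C4-N7. The blind forecast that the transition state would be central holds: the saddle point is central.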